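Student: When people quote the barrier of this step, which number do they mean?

Tutor: Start with the drawing: `[CH3:6][OH:3].COC(=O)OC[C:8](C)=[O:5]>>[CH2:6]=[O:3].COC(=O)OC[C@H:8](C)[OH:5]`. On the left, C6 is a methyl carbon bearing the hydroxyl oxygen O3; H3 sits on O3 and H6 sits on C6. The other partner is a ketone: C8 carries the carbonyl oxygen O5, a methyl group and a methylene group, and that methylene is joined through an oxygen to the methyl carbonate group. As drawn, H6-C6 breaks and H6-C8 forms, O3-H3 breaks and H3-O5 forms, while C6-O3 rises to a double bond and C8-O5 drops to a single bond. As drawn, from left to right, this step is an uncatalysed transfer of two hydrogens from an alcohol to a carbonyl group.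

The forecaster reasoned that with no metal or acid to polarize the carbonyl the transfer would have to build a highly polarized ring. It reasoned that the carbon-hydrogen bond would break with hydridic character while the proton would still be in mid-transfer. The forecaster judged that the carbonate arm would make C8 a somewhat better hydride acceptor and that the methyl group on C8 would work mildly against it. For the overall balance, the forecaster reasoned that oxidizing methanol to formaldehyde would cost more than reducing the ketone would return, since two alkyl groups should stabilize a ketone carbonyl and formaldehyde would lack that help. It thought the carbonate arm would soften the cost a little.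

First the ground rules: unless something else is named, an energy here is an electronic energy at ωB97M-V/def2-TZVP on geometries from B3LYP-D3(BJ)/def2-SVP in the gas phase, and a barrier is counted from the separated molecules. Electronic energy comes first, and the calculation gives a 31.5 kcal/mol barrier in electronic energy above the separated molecules at ωB97M-V/def2-TZVP//B3LYP-D3(BJ)/def2-SVP in the gas phase. On the height of the climb, the blind forecast of 44.0 kcal/mol for the barrier in electronic energy above the separated molecules at ωB97M-V/def2-TZVP//B3LYP-D3(BJ)/def2-SVP in the gas phase came out 12.5 kcal/mol too high.

Zero-point energy is the next kind, with a 29.2 kcal/mol barrier in electronic energy with zero-point energy above the separated molecules at ωB97M-V/def2-TZVP//B3LYP-D3(BJ)/def2-SVP in the gas phase. The enthalpy of activation is the heat content of the saddle point minus that of the starting molecules, with vibrational and thermal energy counted in beside the electronic energy. For this kind we have a 28.1 kcal/mol barrier in enthalpy above the separated molecules at ωB97M-V/def2-TZVP//B3LYP-D3(BJ)/def2-SVP in the gas phase. Free energy then brings a 41.3 kcal/mol barrier in free energy (harmonic, 1 atm) above the separated molecules at ωB97M-V/def2-TZVP//B3LYP-D3(BJ)/def2-SVP in the gas phase. The treatment of the low modes is the next choice, with a 41.5 kcal/mol barrier in free energy (low modes after Grimme, 1 atm) above the separated molecules at ωB97M-V/def2-TZVP//B3LYP-D3(BJ)/def2-SVP in the gas phase. The standard state is the last choice, with a 39.4 kcal/mol barrier in free energy (harmonic, 1 M) above the separated molecules at ωB97M-V/def2-TZVP//B3LYP-D3(BJ)/def2-SVP in the gas phase and a 39.6 kcal/mol barrier in free energy (low modes after Grimme, 1 M) above the separated molecules at ωB97M-V/def2-TZVP//B3LYP-D3(BJ)/def2-SVP in the gas phase.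

So far every count has started from the separated molecules. The two partners can also meet in a complex, and that minimum is a second place to start. From there the electronic energy shows a 38.0 kcal/mol barrier in electronic energy above the complex of the two partners at ωB97M-V/def2-TZVP//B3LYP-D3(BJ)/def2-SVP in the gas phase. For free energy, the complex as zero yields a 35.5 kcal/mol barrier in free energy (harmonic, 1 atm) above the complex of the two partners at ωB97M-V/def2-TZVP//B3LYP-D3(BJ)/def2-SVP in the gas phase. How far apart do the two zeros lie? Counted from the complex of the two partners the barrier in electronic energy at B3LYP-D3(BJ)/def2-SVP in the gas phase is 11.0 kcal/mol higher than counted from the separated molecules. Keep basis-set superposition in mind: with a double-zeta basis, partners that sit close use each other's basis functions, so the complex and the saddle point both come out a few kcal/mol too low relative to the separated molecules.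

Now, where does the step lead? The path ends with a reaction energy in electronic energy between the minima at the two ends of the path at ωB97M-V/def2-TZVP//B3LYP-D3(BJ)/def2-SVP in the gas phase that comes to 5.4 kcal/mol. The geometry level has a reaction energy in electronic energy between the minima at the two ends of the path at B3LYP-D3(BJ)/def2-SVP in the gas phase that comes to 5.7 kcal/mol. The relaxed molecules show a reaction energy in electronic energy between the separate, relaxed molecules of the two sides at ωB97M-V/def2-TZVP//B3LYP-D3(BJ)/def2-SVP in the gas phase that comes to 5.7 kcal/mol. The blind forecast of 6.0 kcal/mol for the reaction energy in electronic energy between the separate, relaxed molecules of the two sides at ωB97M-V/def2-TZVP//B3LYP-D3(BJ)/def2-SVP in the gas phase came out 0.3 kcal/mol too high, which counts as a hit.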